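`Br[C:7]#[N+:6][O-:9].O=C[C:8](Br)=[CH2:5]>>O=C[C@@:8]1(Br)[O:9][N:6]=[C:7](Br)[CH2:5]1`

`N#C[C:7]#[N+:6][O-:9].O=C[C:8](Br)=[CH2:5]>>N#C[C:7]1=[N:6][O:9][C@:8](Br)(C=O)[CH2:5]1`

The two reactions drawn here belong to one class: read from left to right, each is a 1,3-dipolar cycloaddition of a nitrile oxide to an alkene.

Same in both: the alkene. Its methylene end is C5, and its other end, C8, carries a bromine atom and an aldehyde group. The nitrile oxide skeleton is shared too: C7 triple-bonded to N6, N6 bonded to O9, with a formal plus on N6 and a formal minus on O9. The bromo member and the cyano member also share their bond changes. Two bonds form, C7-C5 and O9-C8, and these close the ring. The C5-C8 double bond drops to a single bond. C7-N6 is drawn triple on the left and double on the right. No bond is drawn as breaking.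

What differs is one group, the substituent on C7: a bromine atom in the bromo member, a cyano group attached through its carbon in the cyano member. C7 is itself a reacting atom, one end of the new C7-C5 bond, and the changed group sits directly on it.

Each product is a neutral five-membered ring of O9, N6, C7, C5 and C8, with the varied group still on C7. C5 is now a ring methylene. C8 is a ring carbon bearing O9, C5, bromine and the aldehyde group, a stereocentre drawn as one configuration.

Both levels use one set of geometries, optimised at B3LYP-D3(BJ)/def2-SVP; electronic energy and the gas phase apply to every barrier here; which barrier is the lower is said only for gaps over 1.0 kcal/mol; both members' barriers are counted from the separated molecules.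

At B3LYP-D3(BJ)/def2-SVP the barrier is 2.3 kcal/mol for the bromo member and 7.6 kcal/mol for the cyano member; the gap is 5.3 kcal/mol, and the lower barrier is the bromo member's.

The bromo member's barrier stands at 8.2 kcal/mol and the cyano member's at 12.0 kcal/mol at ωB97M-V/def2-TZVP; the bromo member's is the lower by 3.8 kcal/mol.

The barriers move by +5.9 kcal/mol for the bromo member and by +4.4 kcal/mol for the cyano member between B3LYP-D3(BJ)/def2-SVP and ωB97M-V/def2-TZVP; the cyano member's barrier less the bromo member's makes a gap of +5.3 kcal/mol before the change and of +3.8 kcal/mol after, a move of 1.5 kcal/mol.

Among 781 counted pairs that 884 reactions of the class form, a single barrier moves by a median of 4.8 kcal/mol, the gap of a pair by a median of 0.3 kcal/mol, signs left aside; eight of ten gaps stay within 0.6 kcal/mol; 445 of the pairs have a gap that is called at B3LYP-D3(BJ)/def2-SVP: at ωB97M-V/def2-TZVP the order is kept in 409 of these, turned round in none and too close to call in 36; the count takes in this pair too.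

As for a further pair of this class, the gap at ωB97M-V/def2-TZVP is usually found within 0.6 kcal/mol of the gap at B3LYP-D3(BJ)/def2-SVP; a barrier by itself moves by 4.8 kcal/mol in the median, at least twice as far as a gap (0.3 kcal/mol); how true either level is lies outside these numbers.

This pair's own move of the gap, 1.5 kcal/mol, lies beyond the 0.6 kcal/mol that covers eight cases of ten; the pair's order holds: the bromo member has the lower barrier at B3LYP-D3(BJ)/def2-SVP and at ωB97M-V/def2-TZVP.

How often such an estimate holds was counted on some computed cases of the class; for further cases it may hold less often.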